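I start with what hangs on the reacting atoms, reading straight off the drawing: `O=[C:9]1[CH2:6]/[C:3](=C\c2ccncc2)[O:7]1>>O=[C:9]=[CH2:6].C(c1ccncc1)=[C:3]=[O:7]`. C9 is a carbonyl carbon: it carries a doubly bonded oxygen outside the ring, and its two ring neighbours are C6 and O7. C6 is a plain methylene carbon with two hydrogens and no other group on it; its ring neighbours are C9 and C3. C3 carries the substituent that matters on this molecule: outside the ring it is doubly bonded to a carbon with one hydrogen, and that carbon bears a pyridine ring, joined through the ring carbon opposite the pyridine nitrogen. O7 is the ring oxygen, singly bonded to C3 and to C9, with nothing else on it.

As drawn, from left to right, this step is a [2+2] cycloreversion of a 4-alkylidene beta-lactone to two ketenes.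

The reactant `O=[C:9]1[CH2:6]/[C:3](=C\c2ccncc2)[O:7]1` is a ring of four atoms, running C9, C6, C3, O7 and back to C9. Two ring bonds break, C6-C3 and C9-O7, and these two stand opposite each other in the ring. The other two ring bonds stay in place. C6-C9 rises to a double bond, and O7-C3 rises to a double bond. No bond forms between atoms that were apart in the reactant, and no hydrogen moves.

The ring therefore comes apart into two fragments. C9 and C6 leave as the parent ketene `[CH2:6]=[C:9]=O`: C9 keeps its outer oxygen and C6 keeps its two hydrogens. C3 and O7 leave as the second ketene `[O:7]=[C:3]=Cc1ccncc1`. The outer double bond at C3 stays as drawn, so C3 ends up with a double bond on each side, one to O7 and one to the carbon that holds the hydrogen and the pyridine ring. The pyridine ring is the same on both sides of the arrow, and its nitrogen is part of no bond that changes.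

A path was followed from the saddle point down to both ends, to the lactone on one side and the two ketenes on the other. How far have C6-C3 and C9-O7 each come when the path crosses that saddle point?

At B3LYP-D3(BJ)/def2-SVP in the gas phase: electronic energies, counted from the minimum at the reactant end of the path; a bond's progress is the share made of its change in Wiberg bond order between the path's two ends. 47.5 kcal/mol up to the saddle point, +23.0 kcal/mol from end to end of the path. The saddle point has C6-C3 at 1.65 Å (bond order 0.73) and C9-O7 at 2.35 Å (bond order 0.14). 56%: so far, on the mean, the two breaking bonds have come at the saddle point; over 53 steps of the class, computed alike, the median is 57%, and the middle eight tenths run from 54% to 62%: this step lies inside that span. These steps split at their median reaction energy, +24.5 kcal/mol: the less uphill half has its saddle points at a median of 60%, the other half at 56%: in this class the bonds have come further at the saddle points of the less uphill steps; this step is of the less uphill half. Three classes computed alike, in the order of their median reaction energies, each with that median and with the median of how far the bonds have come at its saddle points: 30 steps of the kind a gas-phase four-centre addition of a single alcohol molecule across the two carbons of a ketene: -38.7 kcal/mol, 46%; 190 steps of the kind a propargyl Claisen-type [3,3]-sigmatropic rearrangement to an allene: -24.2 kcal/mol, 38%; this step's own class, 53 steps: +24.5 kcal/mol, 57%. In 0 of every 100 steps of this step's class the bond that stands in C6-C3's place is further along at the saddle point than the one in C9-O7's, in 98 the other way round; in 2 the two are level or no call can be made; in this step C9-O7 is the further along. In this step's class the bonds have come within 5 points of the class's median in eight of ten or more of the steps: so much to allow for on a next step of the class.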